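What could the forecaster see? It had the drawn structures and the list of bonds that change. It had nothing from the calculation, neither a length nor an energy. The step as drawn is `C(=O)(NCc1ccccc1)[C@@H](c1nccnc1)[NH2+:4][C@:3]([O-:8])(OC(C)(C)C)Oc1ccccc1.[O:2]=[c:10]1[nH:9]cccc1>>c1([C@H](C(NCc2ccccc2)=O)[NH:4][C@@:3]([OH:8])(Oc2ccccc2)OC(C)(C)C)nccnc1.[n:9]1[c:10]([OH:2])cccc1`.

What does the drawing itself settle? On the left, C3 carries O8 with a negative formal charge and N4 with a positive one, beside a phenoxy group and a tert-butoxy group. N4 is also bonded to a carbon that bears a pyrazine ring and an amide group. The pyridone holds H9 on N9 and has O2 doubly bonded to C10. On the right, O8 bears the former H9 and O2 bears the former H4. Two bonds form, O8-H9 and H4-O2, and two break, N4-H4 and N9-H9. The change drawn is a proton relay via 2-pyridone that turns a zwitterionic tetrahedral adduct into the neutral form.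

What has to be known beyond this? How high is the climb, and what do the four changing bonds measure at the transition state? The drawing answers neither. The forecaster reasoned that the separated charges should make the substrate very high in energy. It argued that neutralising them should release more energy than tautomerising the pyridone costs. It inferred that this drive should keep the barrier down. It expected the loss of zero-point energy in the two stretching modes to bring the barrier down further. The forecaster pictured one concerted but uneven motion. It expected O8 to pull H9 first, because this transfer should carry the main drive. It expected O8-H9 to be short at the saddle point. It expected N4-H4 to stretch only a little, because O2 should become a good acceptor only once the pyridone has lost H9.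

What do the numbers stand on? Barriers count from the minimum on the reactant side, in gas-phase free energy (low modes treated after Grimme, at 298 K and 1 atm), unless noted; at the reactant end the molecules form one complex. Energies and structures rest on a neural network potential named OrbMol v2.

What is the yardstick for the two bonds that break? In the reactant, the computation yields N4-H4 measuring 1.05 Å at the start of the path and an N9-H9 distance of 1.05 Å at the path's reactant end. How near is H9 to O8 at the transition state? The computed structure shows an O8-H9 distance of 1.36 Å at the transition state. The forecast of 1.20 Å for O8-H9 is 0.16 Å shorter than the calculated value. The product has O8-H9 of length 1.00 Å at the path's end.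

And the bond that breaks at N4? The transition state has an N4-H4 separation of 1.31 Å at the transition state. The forecast of 1.12 Å for N4-H4 is 0.19 Å shorter than the calculated value.

The pyridone's own two bonds need the same question. At the saddle point the computation returns an H4-O2 length of 1.20 Å at the transition state and an N9-H9 distance of 1.14 Å at the transition state. The product has H4-O2 of length 0.99 Å at the product end of the path. Setting each pair side by side, O8-H9 at the saddle point, 1.36 Å, is longer than H4-O2, 1.20 Å, and N4-H4 in the transition state, 1.31 Å, is longer than N9-H9, 1.14 Å. The guess that O8 would pull H9 first did not hold, since the transfer of H4 to O2 is further along.

Distances are one measure, and a second one is available. The Wiberg bond orders were computed with GFN2-xTB. For the two bonds that form, the transition state shows an O8-H9 bond order of 0.27 in the transition structure and an H4-O2 bond order of 0.44. For the two that break, it shows an N4-H4 bond order of 0.42 and an N9-H9 bond order of 0.61. The carbon-oxygen bonds next to these, one at C3 and one at C10, show a C3-O8 bond order of 1.20 and an O2-C10 bond order of 1.33.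

That leaves the energy. What separates the two sides of the step? The computation finds a reaction energy of -3.4 kcal/mol between the path's two minima, the products lying together as one complex. And how high is the saddle point? For its height there is a barrier that comes to 1.7 kcal/mol. The blind guess of 2.5 kcal/mol for the barrier lies 0.8 kcal/mol over the calculated value. The barrier rests on one starting conformer. The potential was fitted to ωB97M-V with def2-TZVPD. One shift fitted to DFT on like steps lowered the energy of the saddle point by three tenths of a kcal/mol.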